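What could the forecaster see, and what not? It had the structures and the bonds that change, and it had no number of the calculation: no energy, no length. The step as drawn is `c1(C(NCc2c(c[c:5]([cH:6][cH:4]2)NS(C2CC2)(=O)=O)Cl)=O)ccc(cc1)C(C)(C)C.[CH3:7]>>CC(C)(C)c1ccc(C(NCC2=[CH:4][C@@H:6]([CH3:7])[C:5](NS(=O)(=O)C3CC3)C=C2Cl)=O)cc1`. The change drawn is an addition of a small carbon radical to a carbon of a six-membered aromatic ring. What can be read off the drawing? C7 is the methyl carbon. C6 is a ring carbon bearing hydrogen, bonded to C4 and C5, and C5 bears the sulfonamide nitrogen. One bond forms, C6-C7. In the drawn product C6 carries both hydrogen and the methyl group, and C6-C5 and C4-C6 are single bonds.

What has to be known next is what the addition costs. The forecaster reasoned that the step must give up the stabilisation of the ring, so a barrier should remain. It expected open access to C6 because that carbon carries only hydrogen. The forecaster thought that the unpaired electron of the adduct would spread over C5, C4 and the chlorine-bearing carbon. It judged that the nitrogen lone pair on C5 should stabilise the adjacent spin. That help was expected to lower the barrier slightly against addition to plain benzene. The forecaster assumed that a methyl radical would respond only weakly to substituents. And how long should the forming bond be? The forecaster pictured an early transition state with the incoming carbon far from C6. It concluded that the forming bond should be long.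

Now the energies, and first what stands behind them. Numbers mean gas-phase electronic energy, counted from the separated molecules. The origin of the geometries and energies is a neural network potential, OrbMol v2. Is the addition favourable overall? The step comes out with a reaction energy of -18.6 kcal/mol between the separate, relaxed molecules of both sides. And what must be paid to reach the transition state? The calculation returns a barrier of 7.1 kcal/mol. The blind guess of 7.0 kcal/mol for the barrier lay 0.1 kcal/mol too low. The path began from one starting conformer.

What, then, does the geometry say? The ring bonds at the attacked carbon come first, since the drawing makes both of them single in the product. One of them appears as C6-C5 at 1.39 Å at the reactant end, C6-C5 at 1.42 Å in the transition state and C6-C5 at 1.50 Å at the path's end. Its partner on the other side appears as C4-C6 at 1.38 Å at the reactant end of the path, C4-C6 at 1.41 Å at the saddle and C4-C6 at 1.50 Å at the end of the path. That leaves the new bond. The computed structures give C6-C7 measuring 1.54 Å in the path's last minimum and C6-C7 at 2.17 Å at the saddle point. The forecast of 2.28 Å for C6-C7 turned out 0.11 Å too long. The potential imitates ωB97M-V/def2-TZVPD. One shift fitted to DFT on like steps raised the energy of the separated reactants by four tenths of a kcal/mol.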